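`C[C:1](=[O:7])[C:6](C(F)F)=[C:10]=[O:3].C[C:5]#[CH:9]`

Notes for later, drawing first. On C6 of `C[C:1](=[O:7])[C:6](=[C:10]=[O:3])C(F)F` sit a difluoromethyl group and the acetyl carbon C1 with its carbonyl oxygen O7. C6 is also doubly bonded to the ketene carbon C10, which carries O3. In `[CH:9]#[C:5]C` the methyl group sits on C5 and a hydrogen on C9. The step as drawn: `C[C:1](=[O:7])[C:6](C(F)F)=[C:10]=[O:3].C[C:5]#[CH:9]>>C[c:1]1[o:7][c:5](C)[cH:9][c:10](=[O:3])[c:6]1C(F)F`.

As drawn, from left to right, this step is a [4+2] cycloaddition of an alpha-oxoketene with an alkyne to a 4H-pyran-4-one.

Two bonds form, O7-C5 and C10-C9. The drawn product `C[c:5]1[cH:9][c:10](=[O:3])[c:6](C(F)F)[c:1](C)[o:7]1` has a six-membered ring. In it C5 keeps its methyl group, C9 keeps its hydrogen and C6 keeps the difluoromethyl group.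

Now what one would expect from the structures alone. The forecaster reasoned that C10 would be strongly electrophilic. It reasoned that the difluoromethyl group and the acetyl carbonyl should make it more so. The forecaster reasoned that C9 would be the more nucleophilic end of the alkyne because the methyl group on C5 should push electron density toward it. C9 was thought to reach toward C10 at the outset. The weakly nucleophilic O7 was expected to reach C5 only later. The forecaster concluded that the path would run in two stages through a single transition state, with O7-C5 closing only behind the saddle point. It judged that the transition state would be central overall. For the barrier, the forecaster thought alkynes would be sluggish partners here. It reasoned that the very reactive ketene and the difluoromethyl group should help.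

Now along the path. The level is B3LYP-D3(BJ)/def2-SVP in the gas phase and the energies are given in electronic energy, unless something else is named; a barrier is counted from the complex of the two partners. Bond orders are Wiberg bond orders in the IAO basis.

The two distances to watch are O7-C5 and C10-C9: at 25% of the stretch of the path in which the bonds change the electronic energy at B3LYP-D3(BJ)/def2-SVP in the gas phase is 16.7 kcal/mol above the complex of the two partners, with O7-C5 at 2.45 Å (bond order 0.06), C10-C9 at 2.08 Å (0.30).

Where does the transition state lie? The transition state comes at 31% of the stretch of the path in which the bonds change. On its location in terms of the forming bonds, the blind forecast that the transition state would be central does not hold: the two forming bonds have made 22% of their change in bond order at the transition state, on average: by that measure (under 40% early, over 60% late) it is early; where it lies on the way, in per cent of the stretch, is another measure.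

How high is the saddle point? The calculation has a 22.4 kcal/mol barrier in electronic energy above the complex of the two partners at ωB97M-V/def2-TZVP//B3LYP-D3(BJ)/def2-SVP in the gas phase. Beside it stands a 17.1 kcal/mol barrier in electronic energy above the complex of the two partners at B3LYP-D3(BJ)/def2-SVP in the gas phase. The blind forecast of 22.0 kcal/mol for the barrier in electronic energy above the complex of the two partners at B3LYP-D3(BJ)/def2-SVP in the gas phase was 4.9 kcal/mol too high.

Do O7-C5 and C10-C9 change together or one after the other? The blind forecast that C10-C9 would change before O7-C5 along the path holds: along the path O7-C5 lags behind C10-C9. C10-C9 reaches half of its change at 39% of the stretch of the path in which the bonds change, and O7-C5 reaches half of its change at 66% of that stretch. As for the shape of the whole path, the blind forecast that the path would run in two stages does not hold: the path runs in one stage.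

O7-C5 and C10-C9 once more: at 97% of the stretch of the path in which the bonds change the electronic energy at B3LYP-D3(BJ)/def2-SVP in the gas phase is 39.9 kcal/mol below the complex of the two partners, with O7-C5 at 1.49 Å (bond order 0.95), C10-C9 at 1.49 Å (1.04).

The point at 97% of that stretch is not the path's end: its energy stands 21.0 kcal/mol above the minimum at the product end of the path. The step comes out with a reaction energy of -60.9 kcal/mol in electronic energy between the minima at the two ends of the path at B3LYP-D3(BJ)/def2-SVP in the gas phase.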